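Let us begin with what is drawn. The azide `N#CC[N:5]=[N+:7]=[N-:8]` carries a cyanomethyl group on N5, and N8 is its free end. The alkene `[CH2:2]=[CH:1]C(=O)N(C)C` has the dimethylamide carbonyl on C1, while C2 is a bare methylene end. Two new bonds are needed: N5-C2 forms and N8-C1 forms, and the product `CN(C)C(=O)[C@H]1CN(CC#N)N=N1` is a five-membered ring.

What would one say with nothing but these drawings? The forecaster reasoned that the azide would hand density to an alkene made poor by its amide carbonyl. It thought that the given pairing of atoms should suit this flow, so that the barrier should be neither small nor forbidding. The forecaster judged that the cyanomethyl group would blunt the azide a little. For the reaction energy, the forecaster argued that trading two pi bonds for two sigma bonds should release energy. It expected the weak bonds between nitrogens in the ring to limit that gain, and it thought that the lost conjugation of the amide with the alkene would trim it further.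

Now we need a convention: the level is ωB97M-V/def2-TZVP//B3LYP-D3(BJ)/def2-SVP in the gas phase and the energies are given in electronic energy, unless something else is named; a barrier is counted from the separated molecules. For this saddle point, whose reacting atoms form a ring of five, the calculation gives a barrier in electronic energy above the separated molecules at ωB97M-V/def2-TZVP//B3LYP-D3(BJ)/def2-SVP in the gas phase that comes to 12.9 kcal/mol. On the height of the climb, the blind forecast of 20.0 kcal/mol for the barrier in electronic energy above the separated molecules at ωB97M-V/def2-TZVP//B3LYP-D3(BJ)/def2-SVP in the gas phase was 7.1 kcal/mol too high. The blind forecast of -20.0 kcal/mol for the reaction energy in electronic energy between the separate, relaxed molecules of the two sides at ωB97M-V/def2-TZVP//B3LYP-D3(BJ)/def2-SVP in the gas phase was 15.0 kcal/mol too high.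

We walk through the kinds of energy next. As a start, going from electronic energy to electronic energy with zero-point energy at B3LYP-D3(BJ)/def2-SVP in the gas phase raises the barrier, counted from the separated molecules, by 1.5 kcal/mol. The enthalpy of activation is the difference in heat content between the saddle point and the starting molecules at the chosen temperature. Here going from electronic energy to enthalpy at B3LYP-D3(BJ)/def2-SVP in the gas phase moves the barrier, counted from the separated molecules, by 0.8 kcal/mol, which counts as about the same. Then comes the free energy, where going from electronic energy to free energy (harmonic, 1 atm) at B3LYP-D3(BJ)/def2-SVP in the gas phase raises the barrier, counted from the separated molecules, by 14.9 kcal/mol. With the other treatment of the low modes and the other standard state we arrive at a barrier in free energy (low modes after Grimme, 1 M) above the separated molecules at ωB97M-V/def2-TZVP//B3LYP-D3(BJ)/def2-SVP in the gas phase that comes to 26.5 kcal/mol.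

The same geometries can be handed to other levels: with the saddle point and the minima on both sides kept as optimised at B3LYP-D3(BJ)/def2-SVP, the barrier in electronic energy above the separated molecules in the gas phase comes to 7.5 kcal/mol at B3LYP-D3(BJ)/def2-SVP, 11.8 kcal/mol at B3LYP-D3(BJ)/def2-TZVP, 10.6 kcal/mol at PBE0-D3(BJ)/def2-TZVP, 11.3 kcal/mol at ωB97X-D/def2-SVP and 12.9 kcal/mol at ωB97M-V/def2-TZVP. A basis change alone is also on the board, and in electronic energy in the gas phase, the change from B3LYP-D3(BJ)/def2-SVP to B3LYP-D3(BJ)/def2-TZVP//B3LYP-D3(BJ)/def2-SVP raises the barrier, counted from the separated molecules, by 4.3 kcal/mol. Last, the media. In the one continuum picture, going from the gas phase to the SMD (solvation model based on density) continuum model of acetonitrile at B3LYP-D3(BJ)/def2-SVP, in electronic energy, raises the barrier, counted from the separated molecules, by 2.3 kcal/mol. For the second medium, going from the gas phase to the SMD (solvation model based on density) continuum model of toluene at B3LYP-D3(BJ)/def2-SVP, in electronic energy, moves the barrier, counted from the separated molecules, by 0.5 kcal/mol, which counts as about the same.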